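`F[C:9]([CH:1]=[CH2:3])=[CH2:8].O=C/[CH:2]=[CH:7]/C(F)(F)F>>O=C[C@H:2]1[CH2:8][C:9](F)=[CH:1][CH2:3][C@@H:7]1C(F)(F)F`

`F[C:9]([CH:1]=[CH2:3])=[CH2:8].O=C/[CH:2]=[CH:7]/Cl>>O=C[C@@H:2]1[CH2:8][C:9](F)=[CH:1][CH2:3][C@H:7]1Cl`

Each of the two reactions drawn here, read from left to right, is a Diels-Alder reaction.

The trifluoromethyl member and the chloro member share the same diene and the same reacting skeleton. The diene is a chain of four carbons, C8, C9, C1 and C3, with double bonds at C9-C8 and C3-C1 and a fluorine on C9. Its partner in each case is an aldehyde: the formyl group stands on C2, and C2 is double-bonded to C7. Two new bonds form, C3-C7 and C8-C2, joining the ends of the diene to the two carbons of that double bond. No pair of bonded atoms comes apart. C9-C8, C3-C1 and C7-C2 each drop to a single bond, and C1-C9 rises to a double bond. The one group that is changed stands on C7: a trifluoromethyl group in the trifluoromethyl member, a chlorine atom in the chloro member. C7 is itself a reacting atom that gains a bond, and it is bonded to C2, the carbon with the formyl group. Each product is a cyclohexene with fluorine on the ring double bond, the formyl group on C2 and the changed group on C7.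

The two barriers have the same kind of zero: the separated molecules; one set of geometries, from the gas phase, serves both media; every barrier below is an electronic energy at B3LYP-D3(BJ)/def2-SVP; at 1.0 kcal/mol or less a gap counts as too close to call.

For the trifluoromethyl member the barrier in the gas phase is 7.5 kcal/mol, for the chloro member it is 12.1 kcal/mol, a gap of 4.6 kcal/mol with the trifluoromethyl member as the lower.

In a conductor-like polarizable continuum model of acetonitrile one finds a barrier of 7.9 kcal/mol for the trifluoromethyl member and of 12.5 kcal/mol for the chloro member; the gap is 4.6 kcal/mol, and the lower barrier is the trifluoromethyl member's.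

From the gas phase to the conductor-like model of acetonitrile the trifluoromethyl member's barrier moves by +0.4 kcal/mol and the chloro member's by +0.4 kcal/mol; the gap, the chloro member's barrier less the trifluoromethyl member's, stays at +4.6 kcal/mol: unchanged to the tenth.

Across 3,459 counted pairs of 3,704 reactions in this class, the sizes of the moves have these medians: 0.8 kcal/mol for a barrier, 0.4 kcal/mol for a gap; for eight of ten gaps the move is 1.0 kcal/mol or less; of the 2,014 pairs whose gap is called in the gas phase, the order in the conductor-like model of acetonitrile is the same in 1,714, the reverse in 3 and too close to call in 297; this pair is one of those counted.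

If a further pair of this class is in question, the gap in the gas phase carries over to the conductor-like model of acetonitrile as it is, within 1.0 kcal/mol in eight cases of ten; against a gap's 0.4 kcal/mol, a barrier's own median move is 0.8 kcal/mol: twice as much or more; what is counted is what the change of medium does to a pair's gap, not the error of the continuum model.

This pair's own move of the gap, 0.0 kcal/mol, lies within the 1.0 kcal/mol that covers eight cases of ten; and the order stands: the lower barrier is the trifluoromethyl member's in the gas phase and in the conductor-like model of acetonitrile.

How often such an estimate holds was counted on some computed cases of the class; for further cases it may hold less often.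

Outside that comparison, on the same geometries, the more reliable ωB97M-V/def2-TZVP gives gas-phase barriers of 14.9 kcal/mol for the trifluoromethyl member and 19.0 kcal/mol for the chloro member.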